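`COc1ccc(-[c:7]2[n:3][s:9][c:2](=O)[o:8]2)o1>>COc1ccc([C:7]#[N+:3][S-:9])o1.O=[C:2]=[O:8]`

`O=[c:2]1[o:8][c:7](-c2ccc(-c3cc(F)cc(F)c3)o2)[n:3][s:9]1>>O=[C:2]=[O:8].Fc1cc(F)cc(-c2ccc([C:7]#[N+:3][S-:9])o2)c1`

Each of the two reactions drawn here, read from left to right, is a loss of carbon dioxide from a 1,3,4-oxathiazol-2-one to a nitrile sulfide.

The single change between the two structures is the group on the furan ring: a methoxy group in the methoxy member, a 3,5-difluorophenyl group in the 3,5-difluorophenyl member. Each reactant consists of two five-membered rings joined by one carbon-carbon bond: a furan and a heterocycle that holds one oxygen, one nitrogen, one sulfur and two carbons, with an exocyclic carbonyl oxygen on one of these carbons. In that heterocycle, C7 carries the furan and is bonded to N3 and O8; C2 carries the carbonyl oxygen and is bonded to O8 and S9; S9 closes the ring to N3. The bond changes are the same in both members. C7-O8 breaks and S9-C2 breaks, and no new bond forms between atoms that were apart. C2-O8 rises to a double bond. The changed group stands on neither a reacting atom nor a neighbour of one: it sits on the furan carbon that shares the ring oxygen with the carbon bearing C7. The products are carbon dioxide, made up of C2, O8 and the carbonyl oxygen, and the nitrile sulfide. In the nitrile sulfide the substituted furan stays on C7, C7 and N3 are drawn with a triple bond, N3 bears a positive formal charge and S9 a negative one.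

Two barriers that lie 1.0 kcal/mol or less apart count as too close to call; the zero of both barriers is the reactant at its lowest located minimum; the numbers compared are electronic energies in the gas phase; one set of geometries, from B3LYP-D3(BJ)/def2-SVP, serves both levels. At B3LYP/def2-SVP the barrier is 33.2 kcal/mol for the methoxy member and 35.6 kcal/mol for the 3,5-difluorophenyl member: the methoxy member has the lower barrier, by 2.4 kcal/mol. For the methoxy member the barrier at B3LYP-D3(BJ)/def2-SVP is 33.1 kcal/mol, for the 3,5-difluorophenyl member it is 35.4 kcal/mol; between the two lies a gap of 2.3 kcal/mol, the methoxy member being the lower. With the change of level the methoxy member's barrier moves by -0.1 kcal/mol and the 3,5-difluorophenyl member's by -0.2 kcal/mol: the gap (the 3,5-difluorophenyl member's barrier less the methoxy member's) goes from +2.4 kcal/mol to +2.3 kcal/mol and so moves by 0.1 kcal/mol. With 189 pairs of 157 reactions of this class counted, by size, the median move is 0.2 kcal/mol for a barrier and 0.1 kcal/mol for a gap, and eight gaps of ten move by 0.3 kcal/mol or less; among the 73 pairs with a called gap at B3LYP/def2-SVP the order is the same at B3LYP-D3(BJ)/def2-SVP for 62, the other way round for none and too close to call for 11; this pair is one of those counted. When a further pair of the class is taken up, the gap at B3LYP/def2-SVP stands for the gap at B3LYP-D3(BJ)/def2-SVP, give or take 0.3 kcal/mol in eight cases of ten; a single barrier is another matter: its median move, 0.2 kcal/mol, is at least twice the gap's, 0.1 kcal/mol; the 0.3 kcal/mol comes from the spread of the gaps' moves and says nothing of the error of either level. Worked on this pair: a move of 0.1 kcal/mol, within the allowance of 0.3 kcal/mol; the pair's order holds: the methoxy member has the lower barrier at B3LYP/def2-SVP and at B3LYP-D3(BJ)/def2-SVP.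

How often such an estimate holds was counted on some computed cases of the class; for further cases it may hold less often.

The barriers are better taken from ωB97M-V/def2-TZVP, which on the same geometries gives 39.5 kcal/mol for the methoxy member and 43.9 kcal/mol for the 3,5-difluorophenyl member.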